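As drawn, the reactant `CC(C)O[CH2:3][C:8](=O)[CH:7]=[N+:5]=[N-:9]` has three carbons in a row at the centre of the change. C3 is a methylene carbon and carries the isopropoxy oxygen. C8, next to it, is the carbonyl carbon. C7, on the other side of C8, bears one hydrogen and the diazo group, with N5 bonded to C7 and N9 at the terminus. The product side holds `CC(C)O[CH2:3][CH:7]=[C:8]=O` and `[N:5]#[N:9]`. Reading the two sides against each other, C3-C7 forms and C3-C8 breaks, so the methylene carbon moves from C8 to C7. C7-N5 breaks as well, N5-N9 rises to a triple bond, and C8-C7 rises to a double bond, while C8 keeps its oxygen. As drawn, from left to right, this step is a Wolff rearrangement.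

The saddle point of this step and the minima on both sides were optimised at B3LYP-D3(BJ)/def2-SVP. Two further levels enter as single points on those geometries, B3LYP/6-31G(d) and ωB97X-D/6-311+G(d,p). What does going to each of them do to the barrier of this one saddle point? How high does that barrier stand at each level? And what reaction energy does each level give for the loss of `N#N`?

Energies are given in electronic energy at B3LYP-D3(BJ)/def2-SVP in the gas phase, unless something else is named, and a barrier is counted from the reactant at its lowest located minimum. The two single-point levels are taken in turn. In the calculation, going from B3LYP-D3(BJ)/def2-SVP to B3LYP/6-31G(d)//B3LYP-D3(BJ)/def2-SVP, in electronic energy in the gas phase, lowers the barrier, counted from the reactant at its lowest located minimum, by 3.5 kcal/mol. Next, with another functional and another basis set, going from B3LYP-D3(BJ)/def2-SVP to ωB97X-D/6-311+G(d,p)//B3LYP-D3(BJ)/def2-SVP, in electronic energy in the gas phase, lowers the barrier, counted from the reactant at its lowest located minimum, by 3.1 kcal/mol.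

With the shifts told, the barriers themselves come in the same order of levels. Keeping the structures of the saddle point and of the minima on both sides as B3LYP-D3(BJ)/def2-SVP gave them, the barrier in electronic energy above the reactant at its lowest located minimum in the gas phase is 46.1 kcal/mol at B3LYP-D3(BJ)/def2-SVP, 42.6 kcal/mol at B3LYP/6-31G(d) and 43.0 kcal/mol at ωB97X-D/6-311+G(d,p).

The reaction energies remain, taken between `CC(C)OCC(=O)C=[N+]=[N-]` on one side and `CC(C)OCC=C=O` with `N#N` on the other. The step comes out with a -22.0 kcal/mol reaction energy in electronic energy between the separate, relaxed molecules of the two sides at B3LYP-D3(BJ)/def2-SVP in the gas phase. The same two sides carry a -26.7 kcal/mol reaction energy in electronic energy between the separate, relaxed molecules of the two sides at B3LYP/6-31G(d)//B3LYP-D3(BJ)/def2-SVP in the gas phase. The last entry for this step is a -30.0 kcal/mol reaction energy in electronic energy between the separate, relaxed molecules of the two sides at ωB97X-D/6-311+G(d,p)//B3LYP-D3(BJ)/def2-SVP in the gas phase.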